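What happens, bond by bond, when this azide and this alkene react, and how high is the climb?

Let us begin at the reactant end, with the reaction as drawn: `N#CC[N:7]=[N+:3]=[N-:6].CC(C)(C)O/[CH:1]=[CH:8]/C>>CC(C)(C)O[C@@H:1]1[N:7](CC#N)[N:3]=[N:6][C@H:8]1C`. As drawn, from left to right, this step is a 1,3-dipolar cycloaddition of an azide to an alkene.

Take the azide on its own, `N#CC[N:7]=[N+:3]=[N-:6]`. It is a chain of three nitrogens, N7, N3 and N6, with a formal positive charge on the central N3 and a formal negative charge on the terminal N6. N7 carries the cyanomethyl group, a methylene with the cyano group on it. The alkene, `CC(C)(C)O/[CH:1]=[CH:8]/C`, has its double bond between C1 and C8. C1 bears the oxygen of the tert-butoxy group, and C8 bears a methyl group.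

Now read across to the product, `CC(C)(C)O[C@@H:1]1[N:7](CC#N)[N:3]=[N:6][C@H:8]1C`. Two bonds form: N7-C1, from the nitrogen with the cyanomethyl group to the carbon with the oxygen, and N6-C8, from the terminal nitrogen to the carbon with the methyl group. The product holds a ring of five atoms. It runs from C1 through N7, N3, N6 and C8 and back to C1. In that ring C1-C8 drops to a single bond, and N7-N3 drops to a single bond as well.

For the path itself, unless the sentence names something else, read every energy as electronic energy at B3LYP-D3(BJ)/def2-SVP in the gas phase and every barrier as measured from the complex of the two partners. In the same way, by bond order is meant the Wiberg bond order in the IAO basis, by charge the IAO charge.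

Keep an eye on two pairs of atoms, N7 with C1 and N6 with C8. 1% into the stretch of the path in which the bonds change, the electronic energy at B3LYP-D3(BJ)/def2-SVP in the gas phase stands at 8.4 kcal/mol above the complex of the two partners; N7-C1 is 2.64 Å long (bond order 0.05), N6-C8 is 2.54 Å long (0.07).

Where does the transition state lie? The transition state lies at 35% of the stretch of the path in which the bonds change. In the calculation, the climb to that point comes out as a 15.2 kcal/mol barrier in electronic energy above the complex of the two partners at B3LYP-D3(BJ)/def2-SVP in the gas phase. Beside it the calculation places a 20.9 kcal/mol barrier in electronic energy above the complex of the two partners at ωB97M-V/def2-TZVP//B3LYP-D3(BJ)/def2-SVP in the gas phase.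

How far have the two forming bonds come there? At the transition state the two forming bonds stand, on average, at 32% of their change in bond order; under 40% counts as early and over 60% as late, so it is early; the per cent of the stretch measures something else, the place on the way. Which of N7-C1 and N6-C8 stands further along at that saddle point? At the transition state, N7-C1 is less advanced than N6-C8.

Do the two bonds change together or one after the other? Along the path N6-C8 changes before N7-C1. Where along the stretch does each one reach the middle of its change? N6-C8 is half changed at 40% of the stretch of the path in which the bonds change, and N7-C1 is half changed at 65% of that stretch. Along the path the bonds change in one stage.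

Look again at N7 and C1, and at N6 and C8. 50% into the stretch of the path in which the bonds change, the electronic energy at B3LYP-D3(BJ)/def2-SVP in the gas phase stands at 12.5 kcal/mol above the complex of the two partners; N7-C1 is 2.23 Å long (bond order 0.33), N6-C8 is 1.83 Å long (0.65). The path goes on beyond the point at 50% of that stretch: the energy there is still 37.3 kcal/mol above the minimum at the product end of the path. For the step as drawn, the calculation gives a reaction energy that comes to -24.8 kcal/mol in electronic energy between the minima at the two ends of the path at B3LYP-D3(BJ)/def2-SVP in the gas phase.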